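What barrier does the calculation give for the step `FC(F)(F)c1ccc([C@@H:3]2[CH:8]=[CH:9][S:1]2)cc1>>FC(F)(F)c1ccc(/[CH:3]=[CH:8]/[CH:9]=[S:1])cc1`, and what allowance does the class of this step give for a next step computed alike?

C3, a ring carbon bonded to sulfur, is a stereocentre that bears one hydrogen and a phenyl ring with a trifluoromethyl group in the para position. C8 and C9 each bear one hydrogen, and S1 bears no substituent. As drawn, from left to right, this step is a four-electron ring opening of a 2H-thiete. The reactant `FC(F)(F)c1ccc([C@@H:3]2[CH:8]=[CH:9][S:1]2)cc1` holds a four-membered ring of one sulfur atom and three carbon atoms, with one carbon-carbon double bond. Within that ring, S1 is joined to C3 and C9, C3 is joined to C8, and C8 is joined to C9 by the double bond. The S1-C3 bond breaks. In the product `FC(F)(F)c1ccc(/[CH:3]=[CH:8]/[CH:9]=[S:1])cc1`, an open-chain thioaldehyde, S1-C9 rises to a double bond, C8-C3 rises to a double bond drawn as E, and C9-C8 drops to a single bond. S1 now stands at the end of the chain.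

Both barriers are electronic energies in the gas phase, counted from the reactant at its lowest located minimum, on geometries from B3LYP-D3(BJ)/def2-SVP. This step's barrier reads 22.8 kcal/mol at M06-2X/def2-TZVP and 23.3 kcal/mol at ωB97M-V/def2-TZVP, a move by +0.5 kcal/mol. In its class, 106 steps computed alike, the same change comes to 0.0 kcal/mol in the median and to between -0.2 kcal/mol and +0.6 kcal/mol in eight of ten: this step lies inside that span. The class's median move, 0.0 kcal/mol, is slight, and the allowance is what counts; take the barrier at M06-2X/def2-TZVP of a next step computed alike and add the median of its class; the barrier at ωB97M-V/def2-TZVP should lie within 0.6 kcal/mol of that: for eight of ten or more of the counted steps the allowance was enough. If nothing is added, this step's barrier at M06-2X/def2-TZVP is 0.5 kcal/mol off the one at ωB97M-V/def2-TZVP; the sum with the median is 22.8 kcal/mol, 0.5 kcal/mol the distance left: within the allowance. This step belongs to the 106 steps counted.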